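In `C[C@@:6]1(c2ncco2)[CH2:3][C:1](=O)[O:5]1>>C[C:6](c1ncco1)=[O:5].O=[C:1]=[CH2:3]`, a methyl group and an oxazole ring sit on C6, a methylene group is C3, and a carbonyl oxygen sits on C1. The step drawn here, read from left to right, is a [2+2] cycloreversion of a beta-lactone to a ketene and a carbonyl compound. The one molecule on the left, `C[C@@:6]1(c2ncco2)[CH2:3][C:1](=O)[O:5]1`, is a lactone with a four-membered ring. That ring runs from C6 through C3 to C1, and through O5 back to C6. O5 is the ring oxygen of the ester group, and C6 carries no hydrogen. Two molecules stand on the right. The first, `C[C:6](=[O:5])c1ncco1`, is a methyl ketone whose carbonyl carbon, C6, bears the oxazole at the ring carbon between nitrogen and oxygen. The second, `[CH2:3]=[C:1]=O`, is the parent ketene, with C3 as its methylene end. Two bonds of the lactone ring break: C3-C6 and O5-C1. These two bonds share no atom. The right side has no bond between atoms that were unbonded on the left. C3-C1 rises to a double bond, and C6-O5 rises to a double bond. The four ring atoms divide into two pairs: C6 and O5 belong to the ketone, C3 and C1 to the ketene. C6 is a stereocentre in the drawn lactone and is none in the ketone. The two reaction energies told here are taken between the separate, relaxed molecules of the two sides, as the product side's energy less the reactant side's; geometries, harmonic frequencies and energies are all computed at B3LYP-D3(BJ)/def2-SVP in the gas phase; in this class one molecule becomes two. In electronic energy the reaction energy is 27.2 kcal/mol, with zero-point energy 22.1 kcal/mol: this step's correction comes to -5.1 kcal/mol. Every vibration keeps some energy even at absolute zero, its zero-point energy; one molecule ends as two, so some vibrations have turned into free motion, and the product side holds less zero-point energy. Over 8,144 computed steps of every class in which one molecule becomes two (up to 24 non-hydrogen atoms), -3.8 kcal/mol is the median correction, and from -5.0 kcal/mol to -2.4 kcal/mol lie four in five; where no class is known, take 3.8 kcal/mol off the electronic reaction energy and keep a margin of 1.4 kcal/mol. Among 167 counted steps of this class the median correction is -5.1 kcal/mol; -5.8 kcal/mol to -4.6 kcal/mol holds four in five; the step told here stands inside that range. With the class known, take 5.1 kcal/mol off a further step's electronic reaction energy to get the one with zero-point energy, with a margin of 0.7 kcal/mol, that range's farthest reach from its median; both margins are on the correction between the two kinds of energy, neither on the level's own error. Worked on this step, the rule by the count of molecules gives 23.4 kcal/mol; computed: 22.1 kcal/mol; 1.3 kcal/mol apart, inside the count's margin of 1.4 kcal/mol. The class's rule on this step: 27.2 kcal/mol less 5.1 kcal/mol gives 22.1 kcal/mol, which is the computed value to the tenth; of the two the class's rule lands nearer.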